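Bonds to be made and broken, by label, in `c1ccc([C:4]2=[N:9][C@H:8](c3ccccn3)[CH2:1]2)cc1>>c1ccc([C:4](/[N:9]=[CH:8]\c2ccccn2)=[CH2:1])cc1`: C1-C8 breaks, and no pair of atoms that stood apart gains a new bond. As drawn, C1-C4 rises to a double bond, N9-C8 rises to a double bond, and C4-N9 drops to a single bond.

The reactant carries a four-membered ring. The phenyl group stands on C4 and the pyridine ring on C8. In the product, N9 links C4 to C8 in an open chain, and C1 is a methylene end. The step drawn here, read from left to right, is a four-electron ring opening of a 1-azetine.

The drawing settles the bonds and leaves the energy open. How high does the saddle point of this step stand? From which starting point is that height counted? What happens to the figure when the structures are kept and the functional or the basis set is exchanged? What does a continuum medium do to it? And where does the step end in energy?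

The height needs a convention before it can be given. Barriers are counted from the reactant at its lowest located minimum; unless something else is named they are given in electronic energy, in the gas phase, at ωB97M-V/def2-TZVP//B3LYP-D3(BJ)/def2-SVP. On that count, the calculation gives a barrier of 39.2 kcal/mol in electronic energy above the reactant at its lowest located minimum at ωB97M-V/def2-TZVP//B3LYP-D3(BJ)/def2-SVP in the gas phase.

From which other point can the count start? The path has a minimum at its reactant end, a starting point of its own. The count along the path comes to a barrier of 39.2 kcal/mol in electronic energy above the minimum at the reactant end of the path at ωB97M-V/def2-TZVP//B3LYP-D3(BJ)/def2-SVP in the gas phase.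

What becomes of the number when the structures stay fixed and the method changes? With the saddle point and the minima on both sides kept as optimised at B3LYP-D3(BJ)/def2-SVP, the barrier in electronic energy above the reactant at its lowest located minimum in the gas phase comes to 34.7 kcal/mol at B3LYP-D3(BJ)/def2-SVP, 34.7 kcal/mol at B3LYP-D3(BJ)/6-31G(d), 38.5 kcal/mol at PBE0-D3(BJ)/def2-SVP, 41.3 kcal/mol at ωB97X-D/def2-SVP and 39.2 kcal/mol at ωB97M-V/def2-TZVP.

How far does each of these lie from the method of the geometries? Exchanging the basis set comes up next, and in electronic energy in the gas phase, the change from B3LYP-D3(BJ)/def2-SVP to B3LYP-D3(BJ)/6-31G(d)//B3LYP-D3(BJ)/def2-SVP moves the barrier, counted from the reactant at its lowest located minimum, by 0.0 kcal/mol, which counts as about the same. Then the functional changes, and in electronic energy in the gas phase, the change from B3LYP-D3(BJ)/def2-SVP to PBE0-D3(BJ)/def2-SVP//B3LYP-D3(BJ)/def2-SVP raises the barrier, counted from the reactant at its lowest located minimum, by 3.7 kcal/mol. In the remaining comparison on the same basis set, in electronic energy in the gas phase, the change from B3LYP-D3(BJ)/def2-SVP to ωB97X-D/def2-SVP//B3LYP-D3(BJ)/def2-SVP raises the barrier, counted from the reactant at its lowest located minimum, by 6.6 kcal/mol.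

What does a continuum around the molecule do? For acetonitrile, going from the gas phase to a conductor-like polarizable continuum model of acetonitrile at B3LYP-D3(BJ)/def2-SVP, in electronic energy, moves the barrier, counted from the reactant at its lowest located minimum, by 0.0 kcal/mol, which counts as about the same. For toluene, going from the gas phase to a conductor-like polarizable continuum model of toluene at B3LYP-D3(BJ)/def2-SVP, in electronic energy, moves the barrier, counted from the reactant at its lowest located minimum, by 0.0 kcal/mol, which counts as about the same. For toluene again, going from the gas phase to the SMD (solvation model based on density) continuum model of toluene at B3LYP-D3(BJ)/def2-SVP, in electronic energy, raises the barrier, counted from the reactant at its lowest located minimum, by 1.2 kcal/mol.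

Where does the step lead, once C1-C8 is gone? The opening has a reaction energy in electronic energy between the minima at the two ends of the path at B3LYP-D3(BJ)/def2-SVP in the gas phase that comes to -1.5 kcal/mol. The same opening has a reaction energy in electronic energy between the minima at the two ends of the path at ωB97M-V/def2-TZVP//B3LYP-D3(BJ)/def2-SVP in the gas phase that comes to 3.5 kcal/mol.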